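Look at the reactant with me, `Brc1ccc([C@H:1]2C[CH:8]=[CH:4][CH:3]=[CH:6]2)cc1`. What sits on the reacting atoms? C1 is a ring carbon that carries the bromophenyl group and the hydrogen H1. On one side C1 is joined to C6, where a chain of alternating double and single bonds starts: C6, C3, C4, C8. On the other side C1 is joined to a methylene group, and that methylene group is joined to C8, which closes the ring of six carbons.

Now the product, `Brc1ccc([C:1]2=[CH:6][CH:3]=[CH:4][CH2:8]C2)cc1`. Where is H1 now? It sits on C8. So H1-C1 breaks and H1-C8 forms. The double bonds move along with it: C1-C6 rises to a double bond, C6-C3 drops to a single bond, C3-C4 rises to a double bond, and C4-C8 drops to a single bond. The drawn result has the bromophenyl group on a carbon of the diene.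

That leaves the questions. How high is the barrier for this hydrogen shift? And is there one number for it, or does the answer depend on how you ask?

You need a convention before any energy means something: barriers are counted from the reactant at its lowest located minimum; unless something else is named they are given in electronic energy, in the gas phase, at ωB97M-V/def2-TZVP//B3LYP-D3(BJ)/def2-SVP. Under that convention the shift of H1 has a 41.0 kcal/mol barrier in electronic energy above the reactant at its lowest located minimum at ωB97M-V/def2-TZVP//B3LYP-D3(BJ)/def2-SVP in the gas phase.

What do you get when you keep the same geometries and change the level? Side by side, the barrier in electronic energy above the reactant at its lowest located minimum in the gas phase, always with the saddle point and the minima on both sides as optimised at B3LYP-D3(BJ)/def2-SVP, comes to 38.8 kcal/mol at B3LYP-D3(BJ)/def2-SVP, 40.6 kcal/mol at M06-2X/def2-TZVP, 36.9 kcal/mol at PBE0-D3(BJ)/def2-SVP and 41.0 kcal/mol at ωB97M-V/def2-TZVP. Take each against the geometry's own level. For one of them, set against B3LYP-D3(BJ)/def2-SVP, M06-2X/def2-TZVP//B3LYP-D3(BJ)/def2-SVP raises the barrier, counted from the reactant at its lowest located minimum, by 1.9 kcal/mol, both in electronic energy in the gas phase. For the other, set against B3LYP-D3(BJ)/def2-SVP, PBE0-D3(BJ)/def2-SVP//B3LYP-D3(BJ)/def2-SVP lowers the barrier, counted from the reactant at its lowest located minimum, by 1.8 kcal/mol, both in electronic energy in the gas phase.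

What does a surrounding medium do to the number? For toluene, going from the gas phase to a conductor-like polarizable continuum model of toluene at B3LYP-D3(BJ)/def2-SVP, in electronic energy, moves the barrier, counted from the reactant at its lowest located minimum, by 0.0 kcal/mol, which counts as about the same. For acetonitrile, going from the gas phase to a conductor-like polarizable continuum model of acetonitrile at B3LYP-D3(BJ)/def2-SVP, in electronic energy, moves the barrier, counted from the reactant at its lowest located minimum, by 0.0 kcal/mol, which counts as about the same.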